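Let us begin with what is on the board: `CC/[CH:4]=[N+:8](/C)[O-:3]` and `c1coc([C:5]#[CH:6])n1`. In the first molecule C4 is double-bonded to N8, and C4 carries an ethyl group and one hydrogen. N8 bears a methyl group and a formal positive charge, and next to it sits O3 with a formal negative charge. In the second molecule C5 and C6 share a triple bond. C5 carries the oxazole ring, and C6 carries one hydrogen. So the two ends of the triple bond differ, and the first molecule also has two different ends to offer: carbon on one side, oxygen on the other.

Each of those ends has to find a partner among C5 and C6, and there are two ways to pair them. We write one of them out: `CC/[CH:4]=[N+:8](/C)[O-:3].c1coc([C:5]#[CH:6])n1>>CC[C@H:4]1[N:8](C)[O:3][C:5](c2ncco2)=[CH:6]1`. Here C4-C6 forms and O3-C5 forms, and the oxazole ring ends up on the carbon bonded to O3, in `CC[C@@H:4]1[CH:6]=[C:5](c2ncco2)[O:3][N:8]1C`. We call this the substituted carbon at oxygen path. The other way swaps the partners: C4-C5 forms and O3-C6 forms, giving `CC[C@@H:4]1[C:5](c2ncco2)=[CH:6][O:3][N:8]1C`, with the oxazole ring on the carbon bonded to C4. We call that the substituted carbon at carbon path. On either path two bonds form and a five-membered ring closes, made of C4, N8, O3, C5 and C6. On either path C4-N8 drops to a single bond, and C5-C6 drops to a double bond.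

We have a blind forecast to set against this fork. The forecaster thought that C5 bonding to C4 would bring the oxazole ring into contact with the ethyl group. It reasoned that C6 on C4 and C5 on the small oxygen O3 would avoid that contact. The forecaster pictured the oxazole ring as an aryl-type group, and it reasoned that orbital matching would pair C4 with C6. It argued that the ring would stabilise any partial charge or radical character developing on C5. The forecaster judged that the weak withdrawing pull of the ring would lean toward the other path, and it reasoned that this pull would be outweighed. The forecaster expected that the substituted carbon at oxygen path would have the lower barrier, and it guessed a figure for the gap.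

Unless something else is named, an energy here is an electronic energy at ωB97M-V/def2-TZVP on geometries from B3LYP-D3(BJ)/def2-SVP in the gas phase and a barrier is counted from the separated molecules. Now the two barriers. The blind forecast that the substituted carbon at oxygen path would have the lower barrier does not hold: the barrier in electronic energy above the separated molecules at ωB97M-V/def2-TZVP//B3LYP-D3(BJ)/def2-SVP in the gas phase on the substituted carbon at oxygen path, 12.6 kcal/mol, is higher than that on the substituted carbon at carbon path, 8.1 kcal/mol. The blind forecast of 1.5 kcal/mol for the gap by which the substituted carbon at oxygen path would lie below the other, both barriers taken in electronic energy above the separated molecules at ωB97M-V/def2-TZVP//B3LYP-D3(BJ)/def2-SVP in the gas phase, came out 6.0 kcal/mol too large.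

Back to the structures now, and we walk each path to its saddle point with the two forming bonds in view. At the saddle point the reacting atoms form a ring of five atoms on each path. By bond order is meant the Wiberg bond order in the IAO basis, at B3LYP-D3(BJ)/def2-SVP. We take the substituted carbon at oxygen path to begin with, and the optimised structure has C4-C6 at 2.08 Å and O3-C5 at 2.32 Å at the transition state of the substituted carbon at oxygen path. C4-C6 has covered 39% of the way to its product bond order, and O3-C5 has covered 22% of the way to its product bond order. C4-C6 is further along than O3-C5 at the transition state of the substituted carbon at oxygen path.

Over on the substituted carbon at carbon path the same atoms pair the other way. The saddle point there shows C4-C5 at 2.26 Å and O3-C6 at 2.07 Å at the transition state of the substituted carbon at carbon path. C4-C5 has covered 29% of the way to its product bond order, and O3-C6 has covered 30% of the way to its product bond order. O3-C6 and C4-C5 are about equally far along at the transition state of the substituted carbon at carbon path.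

Where do the two saddle points stand along their paths? The transition state is early in both paths.

Setting the two paths side by side, the barrier in electronic energy above the separated molecules at ωB97M-V/def2-TZVP//B3LYP-D3(BJ)/def2-SVP in the gas phase of the substituted carbon at carbon path lies 4.5 kcal/mol below that of the substituted carbon at oxygen path. The substituted carbon at carbon path is favoured over the substituted carbon at oxygen path, of the paths computed.

We still owe the products their numbers. On that side of the board, the reaction energy in electronic energy between the separate, relaxed molecules of the two sides at ωB97M-V/def2-TZVP//B3LYP-D3(BJ)/def2-SVP in the gas phase on the substituted carbon at carbon path, -56.3 kcal/mol, is lower than that on the substituted carbon at oxygen path, -52.0 kcal/mol.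

In the calculation, the barrier in electronic energy above the separated molecules at B3LYP-D3(BJ)/def2-SVP in the gas phase on the substituted carbon at oxygen path, 7.0 kcal/mol, is higher than that on the substituted carbon at carbon path, 3.6 kcal/mol.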